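What sits on the reacting atoms of `CC[C:8]#[N+:2][N-:9]c1ccccc1.CO[C:6]#[CH:1]>>CC[c:8]1[n:2][n:9](-c2ccccc2)[c:6](OC)[cH:1]1`? C8 carries an ethyl group and is triply bonded to N2, which bears the formal positive charge. N9 bears the formal negative charge and a phenyl ring. On the alkyne, C6 carries a methoxy group through its oxygen, and C1 carries a hydrogen. The bonds C8-C1 and N9-C6 must form, so a ring closes.

As drawn, from left to right, this step is a 1,3-dipolar cycloaddition of a nitrile imine to an alkyne.

What can be claimed for this pair before any number is known? The forecaster reasoned that the methoxy group should keep the frontier gap small. It reasoned that the phenyl on N9 should raise the barrier slightly. The forecaster judged the dipole reactive and expected a barrier under that of unactivated alkynes. The forecaster thought that the high-energy dipole should give up a great deal of energy on closing to the pyrazole.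

How high is the climb, then? A barrier has no meaning until its terms are fixed. The setting, unless another is named: electronic energy, ωB97M-V/def2-TZVP//B3LYP-D3(BJ)/def2-SVP, the gas phase, with a barrier measured from the separated molecules. The calculation finds a 7.0 kcal/mol barrier above the separated molecules, in electronic energy at ωB97M-V/def2-TZVP//B3LYP-D3(BJ)/def2-SVP in the gas phase. Concerning the height of the saddle point, the blind forecast of 12.0 kcal/mol for the barrier in electronic energy above the separated molecules at ωB97M-V/def2-TZVP//B3LYP-D3(BJ)/def2-SVP in the gas phase came out 5.0 kcal/mol too high.

Is bare electronic energy all that has to be known? Zero-point energy brings a 7.4 kcal/mol barrier above the separated molecules, in electronic energy with zero-point energy at ωB97M-V/def2-TZVP//B3LYP-D3(BJ)/def2-SVP in the gas phase. Enthalpy brings a 7.2 kcal/mol barrier above the separated molecules, in enthalpy at ωB97M-V/def2-TZVP//B3LYP-D3(BJ)/def2-SVP in the gas phase. What happens with free energy? Here the value is an 18.9 kcal/mol barrier above the separated molecules, in free energy (harmonic, 1 atm) at ωB97M-V/def2-TZVP//B3LYP-D3(BJ)/def2-SVP in the gas phase. The barrier, counted from the separated molecules, rises by 11.9 kcal/mol when free energy (harmonic, 1 atm) takes the place of electronic energy at B3LYP-D3(BJ)/def2-SVP in the gas phase.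

The soft vibrations need a closer look. The treatment of low modes after Grimme gives each vibration an entropy between that of a harmonic oscillator and that of a free rotor, the closer to the rotor the softer the vibration, and it keeps zero-point energy and enthalpy harmonic. That treatment yields a 20.0 kcal/mol barrier above the separated molecules, in free energy (low modes after Grimme, 1 atm) at ωB97M-V/def2-TZVP//B3LYP-D3(BJ)/def2-SVP in the gas phase. A change of standard state gives a 17.1 kcal/mol barrier above the separated molecules, in free energy (harmonic, 1 M) at ωB97M-V/def2-TZVP//B3LYP-D3(BJ)/def2-SVP in the gas phase and an 18.2 kcal/mol barrier above the separated molecules, in free energy (low modes after Grimme, 1 M) at ωB97M-V/def2-TZVP//B3LYP-D3(BJ)/def2-SVP in the gas phase.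

How far does the answer depend on the method, with the structures left untouched? Side by side, the barrier in electronic energy above the separated molecules in the gas phase, always with the saddle point and the minima on both sides as optimised at B3LYP-D3(BJ)/def2-SVP, comes to 4.1 kcal/mol at B3LYP-D3(BJ)/def2-SVP, 9.1 kcal/mol at B3LYP/6-31G(d), 6.5 kcal/mol at B3LYP-D3(BJ)/def2-TZVP, 6.9 kcal/mol at ωB97X-D/def2-SVP and 7.0 kcal/mol at ωB97M-V/def2-TZVP. Each shift can be checked in turn. To begin with, from B3LYP-D3(BJ)/def2-SVP to B3LYP/6-31G(d)//B3LYP-D3(BJ)/def2-SVP the barrier, counted from the separated molecules, rises by 5.0 kcal/mol; both barriers are in electronic energy in the gas phase. Next, from B3LYP-D3(BJ)/def2-SVP to B3LYP-D3(BJ)/def2-TZVP//B3LYP-D3(BJ)/def2-SVP the barrier, counted from the separated molecules, rises by 2.4 kcal/mol; both barriers are in electronic energy in the gas phase. Finally, from B3LYP-D3(BJ)/def2-SVP to ωB97X-D/def2-SVP//B3LYP-D3(BJ)/def2-SVP the barrier, counted from the separated molecules, rises by 2.8 kcal/mol; both barriers are in electronic energy in the gas phase.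

Where does the step lead? The calculation reports a -107.3 kcal/mol reaction energy between the minima at the two ends of the path, in electronic energy at B3LYP-D3(BJ)/def2-SVP in the gas phase. It also yields a -111.0 kcal/mol reaction energy between the minima at the two ends of the path, in electronic energy at ωB97M-V/def2-TZVP//B3LYP-D3(BJ)/def2-SVP in the gas phase. The separated molecules have a -116.1 kcal/mol reaction energy between the separate, relaxed molecules of the two sides, in electronic energy at ωB97M-V/def2-TZVP//B3LYP-D3(BJ)/def2-SVP in the gas phase. The blind forecast of -80.0 kcal/mol for the reaction energy in electronic energy between the separate, relaxed molecules of the two sides at ωB97M-V/def2-TZVP//B3LYP-D3(BJ)/def2-SVP in the gas phase came out 36.1 kcal/mol too high.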